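`C/[N+:6]([CH2-:4])=[CH:5]/C#N.C[C:2](C=O)=[CH2:7]>>C[N:6]1[CH2:4][C@:2](C)(C=O)[CH2:7][C@@H:5]1C#N`

`C/[N+:6]([CH2-:4])=[CH:5]/C#N.CC(=O)[C:2](C)=[CH2:7]>>CC(=O)[C@:2]1(C)[CH2:4][N:6](C)[C@H:5](C#N)[CH2:7]1`

Taken from left to right as drawn, each of the two reactions is a 1,3-dipolar cycloaddition of an azomethine ylide to an alkene.

Same in both members: the left-hand side holds the identical ylide, with the methylene end C4 bearing the formal negative charge, N6 bearing the formal positive charge and a methyl group, and C5 bearing the cyano group. Its partner in both members is an alkene with a terminal C7 doubly bonded to C2, and C2 carries a methyl group.

The right-hand side of each member is a single uncharged molecule, a five-membered ring holding one nitrogen. Round the ring: N6, C4, C2, C7, C5, back to N6. Two bonds are new on the right: C5-C7 and C4-C2. C7-C2 drops to a single bond. The nitrogen's double bond to the cyano-bearing carbon is single on the right as well, and both formal charges are gone. No link between two atoms disappears outright.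

The one change: the formyl member has a formyl group on C2, and the acetyl member has an acetyl group there, with a methyl group on the carbonyl carbon in place of the hydrogen. On the left, that group sits directly on C2, an alkene carbon whose bonds change. On the right, it sits on the same atom, now a ring carbon bonded to C4 and C7.

Lower means more negative or less positive, and a lower member is named only where the two differ by more than 1.0 kcal/mol; the four numbers rest on the structures optimised in the gas phase; either member's reaction energy is a difference between the separate, relaxed molecules of the two sides: right-hand side less left-hand side; the four reaction energies are electronic energies, computed at B3LYP-D3(BJ)/def2-SVP.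

The formyl member has a reaction energy of -51.9 kcal/mol in the gas phase, the acetyl member one of -52.9 kcal/mol: a difference of 1.0 kcal/mol, too close to call.

The formyl member's reaction energy in a conductor-like polarizable continuum model of acetonitrile amounts to -47.0 kcal/mol, the acetyl member's to -48.2 kcal/mol, so that the acetyl member lies 1.2 kcal/mol lower.

On paper, the acetyl member's reaction forwards and the formyl member's backwards add up to an exchange, whose energy is the acetyl member's reaction energy less the formyl member's.

Putting the conductor-like model of acetonitrile in place of the gas phase shifts the formyl member's reaction energy by +4.9 kcal/mol and the acetyl member's by +4.7 kcal/mol; the difference between the two changes by 0.2 kcal/mol, from -1.0 kcal/mol to -1.2 kcal/mol.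

In this class, where 381 pairs of 354 reactions are counted, this change of medium shifts a reaction energy by 4.3 kcal/mol and the difference within a pair by 0.5 kcal/mol, median sizes; in eight pairs out of ten the difference changes by at most 1.0 kcal/mol; ranking is possible in the gas phase for 298 pairs: in the conductor-like model of acetonitrile the ranking comes out the same in 280, opposite in none, too close to call in 18; the pairs counted for the class include this pair.

On a further pair from this class, no correction is applied: the difference in the gas phase is taken over in the conductor-like model of acetonitrile, and eight times out of ten that misses by 1.0 kcal/mol or less; in 280 of the 298 ranked pairs the lower member stays the same; single reaction energies are shifted at least twice as much, 4.3 kcal/mol against 0.5 kcal/mol in the median; the counts compare one setting with the other and give no verdict on the continuum model.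

For this pair the rule is off by 0.2 kcal/mol, a miss within the 1.0 kcal/mol that covers eight pairs in ten; no ranking can be given in the gas phase; in the conductor-like model of acetonitrile the acetyl member is the lower.

How often such an estimate holds was counted on some computed cases of the class; for further cases it may hold less often.

On the same geometries the more reliable ωB97M-V/def2-TZVP gives gas-phase reaction energies of -59.9 kcal/mol for the formyl member and -60.0 kcal/mol for the acetyl member.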